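`C/[CH:6]=[CH:3]/[CH-:2][N+:8](c1ccc(C#N)cc1)=[CH2:5]>>C[C@H:6]1[CH2:5][N:8](c2ccc(C#N)cc2)[CH:2]=[CH:3]1`

`C/[CH:6]=[CH:3]/[CH-:2][N+:8](c1ccc([N+](=O)[O-])cc1)=[CH2:5]>>C[C@@H:6]1[CH2:5][N:8](c2ccc([N+](=O)[O-])cc2)[CH:2]=[CH:3]1`

Read from left to right, both reactions drawn here are of one class: each is a 1,5-electrocyclisation of a C-vinyl azomethine ylide.

The 4-cyanophenyl member and the 4-nitrophenyl member share one reacting chain of five atoms, C6, C3, C2, N8 and C5, and one set of bond changes. In each reactant, C6 carries a methyl group and a double bond to C3. C3 is singly bonded to C2, which bears a formal negative charge and is bonded to N8. N8 bears a formal positive charge and a double bond to C5, the methylene end of the chain. The new bond joins the two ends of this chain: C5-C6 forms. No bond breaks as drawn. N8-C5 drops to a single bond, C3-C6 drops to a single bond, and C2-C3 rises to a double bond. The one group that changes is the aryl group on N8. The 4-cyanophenyl member has a cyano group on the ring carbon opposite the carbon bonded to N8, and the 4-nitrophenyl member has a nitro group at that position. This aryl group therefore sits on a chain atom, N8, directly next to C5, one of the two atoms of the new bond. Each product is a five-membered ring of N8 and four carbon atoms, with the methyl group on C6 and the aryl group on N8, and the drawing has no formal charge on N8 or C2.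

Gaps of 1.0 kcal/mol or less are left uncalled; the two barriers have the same kind of zero: the reactant at its lowest located minimum; the geometries come from B3LYP-D3(BJ)/def2-SVP for both kinds of energy, the harmonic frequencies from the same level; the barriers are given at B3LYP-D3(BJ)/def2-SVP, in the gas phase, all of them; to get the zero-point-corrected energy, the harmonic vibrations' zero-point energy is added to the electronic energy.

In electronic energy the calculation gives 8.4 kcal/mol for the 4-cyanophenyl member and 7.6 kcal/mol for the 4-nitrophenyl member: the two lie 0.8 kcal/mol apart, too close to call.

The barriers in the zero-point-corrected energy are 8.7 kcal/mol for the 4-cyanophenyl member and 7.5 kcal/mol for the 4-nitrophenyl member: the 4-nitrophenyl member has the lower barrier, by 1.2 kcal/mol.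

The change from electronic energy to the zero-point-corrected energy moves the 4-cyanophenyl member's barrier by +0.3 kcal/mol and the 4-nitrophenyl member's by -0.1 kcal/mol; the 4-nitrophenyl member's barrier less the 4-cyanophenyl member's makes a gap of -0.8 kcal/mol before the change and of -1.2 kcal/mol after, a move of 0.4 kcal/mol.

Across 141 counted pairs of 99 reactions in this class, a gap moves by 0.1 kcal/mol in the median where a barrier moves by 0.2 kcal/mol (sizes alone), and by 0.3 kcal/mol or less in eight pairs of ten; where the gap is called in electronic energy, in 72 pairs, the order holds in the zero-point-corrected energy in 71, turns in none and is too close to call in 1; this pair is one of those counted.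

Where a further pair of the class comes in, what the gap is in electronic energy serves as the estimate in the zero-point-corrected energy, and eight of ten stay within 0.3 kcal/mol of that; a single barrier is another matter: its median move, 0.2 kcal/mol, is at least twice the gap's, 0.1 kcal/mol; these numbers are on the change of the kind of energy alone, not on how true the harmonic treatment is.

With 0.4 kcal/mol, the move of this pair's gap lies beyond the allowance of 0.3 kcal/mol; too close to call in electronic energy, the pair's order is called in the zero-point-corrected energy: the 4-nitrophenyl member has the lower barrier.

How often such an estimate holds was counted on some computed cases of the class; for further cases it may hold less often.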